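`CS[C:9](=[S:6])[O:5][C:3](C)(CCC#N)[CH3:2]`

Notes to self, one step. C3 is tertiary: it carries O5, a methyl group, a chain ending in a cyano group, and the methyl carbon C2, which bears H2. O5 links C3 to C9. C9 also holds a methylthio group and the thiocarbonyl sulfur S6.

As drawn: `CS[C:9](=[S:6])[O:5][C:3](C)(CCC#N)[CH3:2]>>CS[C:9]([SH:6])=[O:5].C[C:3](CCC#N)=[CH2:2]`.

The step drawn here, read from left to right, is a Chugaev elimination.

Reading the two sides, H2-S6 forms, H2-C2 breaks and C3-O5 breaks. C2-C3 rises to a double bond, O5-C9 rises to a double bond, and C9-S6 drops to a single bond. At the transition state the reacting atoms form a ring of six atoms: H2, C2, C3, O5, C9 and S6.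

Now what to look for before any energy. The forecaster reasoned that the tertiary centre at C3 would lower the barrier. It reasoned that a weak thiocarbonyl would give way to a strong carbonyl, a sulfur-hydrogen bond and an alkene. The forecaster judged that the gain of the carbon-oxygen double bond would outweigh the loss of the carbon-hydrogen bond. It expected the step to be exothermic in electronic energy.

Time to fix the convention. The setting, unless another is named: electronic energy, ωB97M-V/def2-TZVP//B3LYP-D3(BJ)/def2-SVP, the gas phase, with a barrier measured from the reactant at its lowest located minimum.

How high is the saddle point? The calculation arrives at a barrier that comes to 34.7 kcal/mol above the reactant at its lowest located minimum, in electronic energy at ωB97M-V/def2-TZVP//B3LYP-D3(BJ)/def2-SVP in the gas phase. As to that height, the blind forecast of 33.0 kcal/mol for the barrier in electronic energy above the reactant at its lowest located minimum at ωB97M-V/def2-TZVP//B3LYP-D3(BJ)/def2-SVP in the gas phase was 1.7 kcal/mol too low, which counts as a hit.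

Next, the kinds of energy, one rung at a time, starting from that bare electronic value. Zero-point energy is the vibrational energy a molecule keeps even in its lowest state. Adding that term brings a barrier that comes to 30.5 kcal/mol above the reactant at its lowest located minimum, in electronic energy with zero-point energy at ωB97M-V/def2-TZVP//B3LYP-D3(BJ)/def2-SVP in the gas phase. Enthalpy comes to a barrier that comes to 30.7 kcal/mol above the reactant at its lowest located minimum, in enthalpy at ωB97M-V/def2-TZVP//B3LYP-D3(BJ)/def2-SVP in the gas phase. The harmonic treatment yields a barrier that comes to 29.4 kcal/mol above the reactant at its lowest located minimum, in free energy (harmonic, 1 atm) at ωB97M-V/def2-TZVP//B3LYP-D3(BJ)/def2-SVP in the gas phase, and the switch of standard state leaves a barrier that comes to 29.4 kcal/mol above the reactant at its lowest located minimum, in free energy (harmonic, 1 M) at ωB97M-V/def2-TZVP//B3LYP-D3(BJ)/def2-SVP in the gas phase. Handling the low modes differently yields a barrier that comes to 30.0 kcal/mol above the reactant at its lowest located minimum, in free energy (low modes after Grimme, 1 atm) at ωB97M-V/def2-TZVP//B3LYP-D3(BJ)/def2-SVP in the gas phase, and the same switch leaves a barrier that comes to 30.0 kcal/mol above the reactant at its lowest located minimum, in free energy (low modes after Grimme, 1 M) at ωB97M-V/def2-TZVP//B3LYP-D3(BJ)/def2-SVP in the gas phase.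

Now keep the structures and swap the method. One set of structures, the saddle point and the minima on both sides as optimised at B3LYP-D3(BJ)/def2-SVP, gives a barrier in electronic energy above the reactant at its lowest located minimum in the gas phase of 28.9 kcal/mol at B3LYP-D3(BJ)/def2-SVP, 26.6 kcal/mol at B3LYP-D3(BJ)/def2-TZVP, 29.8 kcal/mol at PBE0-D3(BJ)/def2-TZVP, 32.6 kcal/mol at ωB97X-D/def2-TZVP and 34.7 kcal/mol at ωB97M-V/def2-TZVP.

Continuum solvent comes last. At B3LYP-D3(BJ)/def2-SVP, in electronic energy, a conductor-like polarizable continuum model of acetonitrile in place of the gas phase lowers the barrier, counted from the reactant at its lowest located minimum, by 3.7 kcal/mol, and at B3LYP-D3(BJ)/def2-SVP, in electronic energy, a conductor-like polarizable continuum model of toluene in place of the gas phase lowers the barrier, counted from the reactant at its lowest located minimum, by 2.0 kcal/mol.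

Last question: where does the step lead?

The path closes on a reaction energy of 10.3 kcal/mol between the minima at the two ends of the path, in electronic energy at ωB97M-V/def2-TZVP//B3LYP-D3(BJ)/def2-SVP in the gas phase. Full separation brings a reaction energy of 12.7 kcal/mol between the separate, relaxed molecules of the two sides, in electronic energy at ωB97M-V/def2-TZVP//B3LYP-D3(BJ)/def2-SVP in the gas phase. The blind forecast of -8.0 kcal/mol for the reaction energy in electronic energy between the separate, relaxed molecules of the two sides at ωB97M-V/def2-TZVP//B3LYP-D3(BJ)/def2-SVP in the gas phase was 20.7 kcal/mol too low.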